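For the step `[H]/N=[C:9](\C(=O)O)[CH2:2][CH3:7]>>[CH2:7]=[CH2:2].[H]/N=[CH:9]/C(=O)O`, with an imine nitrogen and a carboxylic acid group on C9 and an ethyl chain running from C9 through C2 to C7, what barrier do two kinds of calculation give, where does it stand among steps of its kind, and what allowance belongs to a next such step?

The steps of one class all share one pattern of changing bonds between the same elements; in this step a carbon-hydrogen bond forms, a carbon-carbon bond breaks, a carbon-hydrogen bond breaks and a carbon-carbon single bond becomes a double bond; the members are steps that start from one molecule, taken from two public data sets and computed anew. The sorting looks at the changing bonds and at which of them share an atom, at nothing beyond in the molecule; the members hold up to 10 non-hydrogen atoms.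

The reactant is an imino acid. C9, its imine carbon, is doubly bonded to a nitrogen bearing one hydrogen and singly bonded to the carboxylic acid carbon and to C2. C2 is a methylene carbon with two hydrogens, and C7 is a methyl carbon with three, one of them H7. No other group stands on C2 or C7. C2-C9 breaks, which parts the chain from the imine carbon, and C7-H7 breaks at the methyl end of that chain. H7 passes to C9, where C9-H7 forms. At the saddle point the reacting atoms C9, C2, C7 and H7 form a ring of four atoms. The products are ethene, in which C2-C7 rises to a double bond and C2 and C7 each bear two hydrogens, and iminoacetic acid, in which C9 bears the former H7 where the chain stood.

The geometries come from B3LYP-D3(BJ)/def2-SVP; the barriers, electronic energies in the gas phase, count from the minimum at the reactant end of the path. Between B3LYP/def2-SVP and B3LYP-D3(BJ)/def2-SVP this step's barrier moves by -0.7 kcal/mol: from 80.8 kcal/mol to 80.1 kcal/mol. The 309 steps of its class computed alike show -0.2 kcal/mol in the median for that change, eight of ten between -0.6 kcal/mol and +0.3 kcal/mol: this step lies under the lower end of that span. The class's median move is small, -0.2 kcal/mol, so it is the allowance that counts; what carries over to a next step computed alike is the barrier at B3LYP/def2-SVP plus the class's median, with an allowance of 0.5 kcal/mol, as an estimate of the barrier at B3LYP-D3(BJ)/def2-SVP: of the steps counted, eight of ten or more bear that out. Left as it stands, this step's 80.8 kcal/mol at B3LYP/def2-SVP lies 0.7 kcal/mol from its barrier at B3LYP-D3(BJ)/def2-SVP; the sum with the median, 80.6 kcal/mol, is 0.5 kcal/mol off, within the allowance; the allowance is the longer of the span's two sides from the median, so a step beyond the end nearer the median can still lie within the allowance. This step is itself among the 309 steps counted.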